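A: Begin with what the forecaster could see. It had the open species `C/C=C/[C:7](N)=[O+:1]\[O-:2]` and the closed one `C/C=C/[C:7]1(N)[O:2][O:1]1`, the list of bonds that change, and the method. It had no energy, no distance and no charge from the calculation.

B: And what do the drawings alone say?

A: C7 carries an amino group and a propenyl chain. It is drawn with a double bond to O1, which has the formal positive charge. O1 is bonded to O2, which has the formal negative charge. In the product C7, O1 and O2 make a ring of three atoms. C7-O2 forms, and C7-O1 drops to a single bond.

B: How did the forecaster get from there to a barrier?

A: The forecaster reasoned that the amino group would feed its lone pair toward the carbon and so steady the open form. It thought the propenyl group would add conjugation in the same direction. The forecaster argued that both effects would vanish once the carbon becomes tetrahedral. It therefore expected the climb to exceed that of a simple alkyl analogue.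

B: And the place of the saddle point?

A: The forecaster pictured the closure as a bend of the angle at O1. It expected closures of this kind to reach the top near the midpoint of that bend, so its guess for the transition state was central. The forming bond should then lie between its final ring value and the open separation.

B: Then let us take the geometry before any energy. What does the saddle point look like?

A: The reacting atoms form the ring of three there, and the calculation gives a single imaginary frequency of 303i cm-1. The path has a single stage.

B: How long is the new bond at that point?

A: The calculation gives C7-O2 measuring 2.08 Å at the transition state, and for reference C7-O2 measuring 1.41 Å at the product end of the path. On that distance at the top: the blind forecast of 1.88 Å for C7-O2 at the transition state is 0.20 Å shorter than the calculated value.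

B: A distance is one gauge. What about bond orders?

A: A convention is needed here: charges are IAO charges and bond orders are Wiberg bond orders in the IAO basis, at B3LYP-D3(BJ)/def2-SVP. The saddle point then shows a C7-O2 bond order of 0.20 at the transition state and a C7-O1 bond order of 1.22.

B: Expressed as progress?

A: By that gauge, C7-O2 has covered 5% of the way to its product bond order. On the place of the saddle point along the path: the blind forecast that the transition state would be central does not hold: the saddle point is early.

B: Do the charges on the two atoms that join say anything?

A: For O2 the calculation gives a charge of -0.50 e on O2 at the reactant end of the path and a charge of -0.51 e on O2 at the transition state. For C7 it gives a charge of 0.38 e on C7 at the reactant end of the path and a charge of 0.46 e on C7 at the transition state.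

B: Now the energies. Counted how?

A: The convention is this: barriers are counted from the minimum at the reactant end of the path; unless something else is named they are given in electronic energy, in the gas phase, at ωB97M-V/def2-TZVP//B3LYP-D3(BJ)/def2-SVP. Between the two ends the calculation gives a reaction energy of -16.1 kcal/mol in electronic energy between the minima at the two ends of the path at ωB97M-V/def2-TZVP//B3LYP-D3(BJ)/def2-SVP in the gas phase.

B: And the climb itself? Is there a second functional to set beside the main one?

A: On the same geometries the calculation gives a 12.0 kcal/mol barrier in electronic energy above the minimum at the reactant end of the path at M06-2X/def2-TZVP//B3LYP-D3(BJ)/def2-SVP in the gas phase. The main method yields a 10.7 kcal/mol barrier in electronic energy above the minimum at the reactant end of the path at ωB97M-V/def2-TZVP//B3LYP-D3(BJ)/def2-SVP in the gas phase.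

B: So how does the number the forecaster committed to stand against that?

A: On the barrier: the blind forecast of 24.0 kcal/mol for the barrier in electronic energy above the minimum at the reactant end of the path at ωB97M-V/def2-TZVP//B3LYP-D3(BJ)/def2-SVP in the gas phase lies 13.3 kcal/mol over the calculated value.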